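`CC(C)(C)O[C:6](/[CH:5]=[CH:9]\[CH:8]=[CH2:2])=[CH2:7]>>CC(C)(C)O[C:6]1=[CH:5][CH:9]=[CH:8][CH2:2][CH2:7]1` is the tert-butoxy member, and `OC[C:6](/[CH:5]=[CH:9]\[CH:8]=[CH2:2])=[CH2:7]>>OC[C:6]1=[CH:5][CH:9]=[CH:8][CH2:2][CH2:7]1` is the hydroxymethyl member. One class holds both reactions shown: taken from left to right as drawn, either one is a 6 pi electrocyclic ring closure. One swap separates the two structures: the group on C6 is a tert-butoxy group in the tert-butoxy member and a hydroxymethyl group in the hydroxymethyl member. Left-hand side, both members: an open chain of six carbons with three carbon-carbon double bonds, running C2, C8, C9, C5, C6, C7, with C2 and C7 as its two ends. Right-hand side, both members: a six-membered ring with two carbon-carbon double bonds. Bond changes, the same for both members, so written down once. C2-C7 forms, and that new bond joins the two chain ends and closes the ring. C8-C9 rises to a double bond. C5-C6 rises to a double bond. C2-C8 drops to a single bond. C9-C5 drops to a single bond. C6-C7 drops to a single bond. Now the position of the swapped group, which stays on C6 on both sides. So it sits directly on an atom whose bonds change, and next to C7, one of the two atoms of the new bond. The tert-butoxy group is attached to C6 through its oxygen, the hydroxymethyl group through its carbon. The structures of reactants and products were optimised once, at B3LYP-D3(BJ)/def2-SVP, and both levels use them; neither the kind of energy nor the medium changes: each number is an electronic reaction energy in the gas phase; for both members the reaction energy is taken between the reactant and the product, each at its lowest located minimum, right-hand side less left-hand side; lower means further towards the negative; at 1.0 kcal/mol or less apart, two reaction energies are too close to call. At M06-2X/def2-TZVP, -20.4 kcal/mol is computed as the reaction energy of the tert-butoxy member, -21.3 kcal/mol as that of the hydroxymethyl member: too close to call, the difference being 0.9 kcal/mol. Taken at ωB97M-V/def2-TZVP, the reaction energy is -22.0 kcal/mol in the tert-butoxy member's case and -23.1 kcal/mol in the hydroxymethyl member's; the difference comes to 1.1 kcal/mol, and the lower value belongs to the hydroxymethyl member. On paper, the hydroxymethyl member's reaction forwards and the tert-butoxy member's backwards add up to an exchange, whose energy is the hydroxymethyl member's reaction energy less the tert-butoxy member's. The tert-butoxy member's reaction energy shifts by -1.6 kcal/mol between M06-2X/def2-TZVP and ωB97M-V/def2-TZVP; the hydroxymethyl member's shifts by -1.8 kcal/mol; with its sign, the difference is -0.9 kcal/mol before and -1.1 kcal/mol after the change, 0.2 kcal/mol apart. For 108 pairs from 88 reactions of the class, a pair's difference changes by a median of 0.3 kcal/mol, against 1.6 kcal/mol for a reaction energy alone, both as sizes; in eight pairs out of ten the change is 0.5 kcal/mol or less; for the 57 pairs that can be ranked at M06-2X/def2-TZVP, the ranking at ωB97M-V/def2-TZVP is the same in 46, reversed in none and too close to call in 11; this pair was itself counted. For one more pair from the class, the difference at M06-2X/def2-TZVP is kept as the estimate at ωB97M-V/def2-TZVP, with 0.5 kcal/mol either way covering eight cases out of ten; of the 57 ranked pairs the ranking survives in 46; one reaction energy alone shifts by 1.6 kcal/mol in the median, at least double the 0.3 kcal/mol of a difference; agreement between the two settings is counted; the accuracy of either level is a separate matter. The rule, applied to this pair, misses by 0.2 kcal/mol, within the 0.5 kcal/mol allowed; the call is too close at M06-2X/def2-TZVP; at ωB97M-V/def2-TZVP the lower reaction energy belongs to the hydroxymethyl member.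

How often such an estimate holds was counted on some computed cases of the class; for further cases it may hold less often.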